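Question: how high is the barrier of the step `C[C:2](=[CH2:11])/[CH:8]=[CH:6]\[CH:5]=[CH:4]/[CH2:7]c1ccccc1>>C/[C:2]([CH3:11])=[CH:8]/[CH:6]=[CH:5]\[CH:4]=[CH:7]/c1ccccc1`, and what does its transition state look like?

The forecaster could see the structures, the bonds that change, the level, the medium and the question; it could see no number of the calculation. The structures show the following. H7 sits on C7, which also carries the phenyl ring, and C7 is joined to C4. From there the chain runs through C5, C6, C8 and C2 and ends in the methylene carbon C11, and a methyl group sits on C2. The reactant has its chain double bonds at C4-C5, C6-C8 and C2-C11. In the step H7-C7 breaks and H7-C11 forms. C7-C4 rises to a double bond, and so do C5-C6 and C8-C2. C4-C5 drops to a single bond, as do C6-C8 and C2-C11. In the product the phenyl ring therefore stands on a doubly bonded C7, and C2 carries two methyl groups, the old one and C11.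

The step drawn here, read from left to right, is a [1,7]-sigmatropic hydrogen shift.

The forecaster pictured the chain curling into a helix through its cis double bonds, with H7 bridging C7 and C11 from opposite faces. The forecaster judged the barrier from the cost of a helical shift in a flexible chain. It reasoned that the phenyl group on C7 would spread partial radical or anionic character into the ring and trim that cost a little. The forecaster thought that conjugation of the ring with the chain in the product would make the step appreciably exothermic. It reasoned that this driving force should pull the transition state toward the reactant side, and that H7-C7 should therefore be somewhat shorter than H7-C11. The forecaster argued that the symmetric bridging geometry of a hydrogen shift would keep this difference small, so the transition state should be central. The forecaster expected both distances to have the size of a bridged hydrogen, with the forming one the longer of the two.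

The calculation comes in at the saddle point that joins the two structures. The optimised structure has a single imaginary frequency of 1428i cm-1. The path has a single stage.

The two distances around H7 are the next matter. The bond to C7 starts with an H7-C7 distance of 1.11 Å at the reactant end of the path and arrives at an H7-C7 distance of 1.36 Å at the transition state. The forecast of 1.39 Å for H7-C7 was 0.03 Å too long, which counts as a hit. On the other side of the hydrogen, the computed structure has an H7-C11 distance of 1.38 Å, on the way to an H7-C11 distance of 1.10 Å at the product end of the path. The blind forecast of 1.46 Å for H7-C11 at the transition state was 0.08 Å too long, which counts as a hit.

The look of the transition state needs a common scale for the bonds: bond orders are Wiberg bond orders in the IAO basis and charges are IAO charges, at B3LYP-D3(BJ)/def2-SVP. On that scale the saddle point has H7-C7 with a bond order of 0.45 at the transition state and H7-C11 with a bond order of 0.44. Measured against the ends of the path, H7-C7 has covered 51% of the way to its product bond order, and H7-C11 has covered 46% of the way to its product bond order. The two forming and breaking bonds have made 48% of their change in bond order on average. The blind forecast that the transition state would be central holds: the transition state is central. For the two bonds to H7 taken one against the other, at the transition state, H7-C7 and H7-C11 are about equally far along. In distances, H7-C11 at the transition state, 1.38 Å, and H7-C7, 1.36 Å, are about the same.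

The imaginary mode divides the motion between the two carbons that hold H7. There, H7-C7 makes up 49% of the stretching of the two forming and breaking bonds in the imaginary mode, and H7-C11 makes up 51% of the stretching of the two forming and breaking bonds in the imaginary mode.

The chain carries the rest of the change. One set of three chain bonds shows C4-C5 with a bond order of 1.53 at the transition state, C6-C8 with a bond order of 1.49 and C2-C11 with a bond order of 1.38. The other set of three shows C7-C4 with a bond order of 1.27, C5-C6 with a bond order of 1.34 and C8-C2 with a bond order of 1.35.

That leaves the energies. What follows is free energy (harmonic, 1 M) at ωB97M-V/def2-TZVP on geometries from B3LYP-D3(BJ)/def2-SVP in the gas phase wherever nothing else is named, with each barrier counted from the reactant at its lowest located minimum. For the two ends of the step, the calculation has a reaction energy in free energy (harmonic, 1 M) between the separate, relaxed molecules of the two sides at ωB97M-V/def2-TZVP//B3LYP-D3(BJ)/def2-SVP in the gas phase that comes to -5.7 kcal/mol. Two continuum media come next. Going from the gas phase to the SMD (solvation model based on density) continuum model of acetonitrile at B3LYP-D3(BJ)/def2-SVP, in electronic energy, raises the barrier, counted from the reactant at its lowest located minimum, by 1.5 kcal/mol. Going from the gas phase to the SMD (solvation model based on density) continuum model of toluene at B3LYP-D3(BJ)/def2-SVP, in electronic energy, raises the barrier, counted from the reactant at its lowest located minimum, by 1.1 kcal/mol. For the barrier itself, on the geometries optimised at B3LYP-D3(BJ)/def2-SVP, the saddle point's and those of the minima on both sides, the barrier in free energy (harmonic, 1 M) above the reactant at its lowest located minimum in the gas phase comes to 16.8 kcal/mol at B3LYP-D3(BJ)/def2-SVP, 15.1 kcal/mol at PBE0-D3(BJ)/def2-SVP, 18.9 kcal/mol at ωB97X-D/def2-SVP, 21.9 kcal/mol at ωB97X-D/def2-TZVP and 23.7 kcal/mol at ωB97M-V/def2-TZVP. The blind forecast of 23.0 kcal/mol for the barrier in free energy (harmonic, 1 M) above the reactant at its lowest located minimum at ωB97M-V/def2-TZVP//B3LYP-D3(BJ)/def2-SVP in the gas phase was 0.7 kcal/mol too low, which counts as a hit.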